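Student: How high is the barrier when `C[C@@]12CO[C@@H]1C2` gives up dihydrogen, and what does the saddle point look like?

Let us begin with what a forecaster had to work with before any number existed. It saw the drawn structures, the list of bonds that change, and the kind of calculation that was to be done. It saw no energy, no length and no bond order.

Here is the reaction with its labels: `C1[C@:7]2([CH3:5])[CH2:3]O[C@H:2]12>>C1[C:7](=[CH2:5])[C@@H:3]2O[C@H:2]12.[H][H]`. In the reactant a methyl carbon, C5, sits on C7 and bears H5. C3 is bonded to C7 and to the oxygen, and it bears H3. C2 is bonded to C7 and to the same oxygen. Between reactant and product C5-H5 breaks, C3-H3 breaks and C7-C2 breaks, while H5-H3 forms and C2-C3 forms. The drawn product has C5-C7 as a double bond, and its partner is dihydrogen.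

The forecaster reasoned that loss of dihydrogen from saturated carbons joined to a carbon shift should be very costly. It thought that no polar group or lone pair was placed to help, apart from the oxygen next to C3. The forecaster argued that the breaking ring bond C7-C2 should ease the cost somewhat, and that the oxygen could support whatever cationic or carbene-like character might develop on C3. From these reasons it guessed its barrier. The forecaster expected the hydrogen transfer to mark the transition state, so C3-H3 should be markedly stretched there. It thought that C7-C2 should be partly opened, because the shift of C2 would accompany the emptying of C3. The forecaster judged that advanced hydrogen departure beside a less advanced skeletal shift should add up to a central transition state.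

The energies at B97-D3/def2-mSVP are electronic energies in the gas phase, each side as the set optimised it, the molecules of a side together as one complex: the energies and the saddle point come from the data set of Grambow, Pattanaik and Green, which checked that the motion of the imaginary mode fits the bonds that change and reports no path followed down from the saddle point. Ours, at B3LYP-D3(BJ)/def2-SVP on the set's geometries, are the bond orders (Wiberg, IAO basis), the IAO charges and any energy named at that level.

At the saddle point the reacting atoms form a ring of six atoms, and the vibrational analysis there has a single imaginary frequency of 1110i cm-1. Take the bond to H3 as the opening question. The optimised reactant has a C3-H3 distance of 1.10 Å in the reactant, and the saddle point shows a C3-H3 distance of 1.61 Å at the transition state. On this length, the forecast of 1.55 Å for C3-H3 came out 0.06 Å too short, which counts as a hit.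

Now the skeletal bond. The geometry has a C7-C2 distance of 1.51 Å in the reactant, set beside a C7-C2 distance of 1.68 Å at the transition state. The forecast of 1.75 Å for C7-C2 came out 0.07 Å too long, which counts as a hit.

The remaining distances can be set side by side in the same manner. The other hydrogen shows a C5-H5 distance of 1.75 Å, and the two hydrogens stand at an H5-H3 distance of 0.93 Å. The new carbon-carbon contact has a C2-C3 distance of 1.93 Å, against a C2-C3 distance of 1.48 Å in the products' complex.

How far has each bond come in bond order? For the two bonds to hydrogen: C5-H5 stands at 66% of its change in bond order at the transition state, and C3-H3 stands at 61% of its change in bond order. For the dihydrogen bond, H5-H3 stands at 56% of its change in bond order. In the skeleton, C7-C2 stands at 37% of its change in bond order, and C2-C3 stands at 22% of its change in bond order. The methyl carbon's bond to C7 shows a bond order of 1.32 for C5-C7. Averaged, on average the several forming and breaking bonds stand at 48% of their change in bond order. Concerning the position of the saddle point, the blind forecast that the transition state would be central holds: the saddle point is central.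

That leaves the energies. The step has a reaction energy of 31.0 kcal/mol. The way back meets a reverse barrier of 62.9 kcal/mol above the products' complex. In the forward direction the calculation finds a barrier above the reactant that comes to 93.9 kcal/mol. As to your question on the height, the blind forecast of 92.0 kcal/mol for the barrier came out 1.9 kcal/mol too low, which counts as a hit.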